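Which of the four paths open to `C[CH:5]=[N+:3]=[N-:6]` and `CS(=O)(=O)[C:4](C)=[CH2:9]` comes to the smallest barrier? In the diazo partner, C5 carries a methyl group and a hydrogen and is double-bonded to N3, which bears a formal positive charge; N3 is double-bonded in turn to the terminal N6, which bears a formal negative charge. In the alkene partner, C4 carries a methyl group and the methylsulfonyl group, and its double bond runs to the methylene end, C9. Each path makes two new bonds between these partners and closes a ring of five atoms in which N3 and N6 stay bonded to each other. The paths fall into two pairs. Paths 4 and 3 join the partners one way round, as in `C[CH:5]=[N+:3]=[N-:6].CS(=O)(=O)[C:4](C)=[CH2:9]>>CS(=O)(=O)[C@:4]1(C)[C@H:5](C)[N:3]=[N:6][CH2:9]1`: C5 bonds to C4 and N6 bonds to C9. The carbon that carries the sulfonyl group then has C5 and C9 as its ring neighbours. Paths 2 and 1 join them the other way round, as in `C[CH:5]=[N+:3]=[N-:6].CS(=O)(=O)[C:4](C)=[CH2:9]>>CS(=O)(=O)[C@@:4]1(C)[N:6]=[N:3][C@@H:5](C)[CH2:9]1`: C5 bonds to C9 and N6 bonds to C4. Here the same carbon has N6 and C9 as its ring neighbours. Within each pair the new bonds are alike and a path goes by its product: path 4 leads to `C[C@@H:5]1[N:3]=[N:6][CH2:9][C@:4]1(C)S(C)(=O)=O` and path 3 to `C[C@@H:5]1[N:3]=[N:6][CH2:9][C@@:4]1(C)S(C)(=O)=O`, path 2 to `C[C@H:5]1[CH2:9][C@@:4](C)(S(C)(=O)=O)[N:6]=[N:3]1` and path 1 to `C[C@H:5]1[CH2:9][C@:4](C)(S(C)(=O)=O)[N:6]=[N:3]1`. The two products of a pair differ in the configuration at C4 alone. On every path C5-N3 drops to a single bond, and C4-C9 drops to a single bond. Three questions stay open. How far have the two new bonds come at each transition state? How high does each transition state stand? How is the change shared between the new bonds? The bond orders are of Wiberg's kind, in the IAO basis, at B3LYP-D3(BJ)/def2-SVP. Here the level is ωB97M-V/def2-TZVP//B3LYP-D3(BJ)/def2-SVP in the gas phase, energies are told in electronic energy and a barrier is measured from the separated molecules, save where something else is named. On path 4, C5-C4 has made 34% of its change in bond order at the transition state of path 4, and N6-C9 has made 36% of its change in bond order. This path has a barrier on path 4 of 8.7 kcal/mol in electronic energy above the separated molecules at ωB97M-V/def2-TZVP//B3LYP-D3(BJ)/def2-SVP in the gas phase. On path 2, C5-C9 has made 35% of its change in bond order at the transition state of path 2, and N6-C4 has made 23% of its change in bond order. This path has a barrier on path 2 of 7.9 kcal/mol in electronic energy above the separated molecules at ωB97M-V/def2-TZVP//B3LYP-D3(BJ)/def2-SVP in the gas phase. On path 3, C5-C4 has made 34% of its change in bond order at the transition state of path 3, and N6-C9 has made 35% of its change in bond order. This path has a barrier on path 3 of 7.3 kcal/mol in electronic energy above the separated molecules at ωB97M-V/def2-TZVP//B3LYP-D3(BJ)/def2-SVP in the gas phase. On path 1, C5-C9 has made 35% of its change in bond order at the transition state of path 1, and N6-C4 has made 23% of its change in bond order. This path has a barrier on path 1 of 9.1 kcal/mol in electronic energy above the separated molecules at ωB97M-V/def2-TZVP//B3LYP-D3(BJ)/def2-SVP in the gas phase. Within the pair that joins C5 to C4, the barrier in electronic energy above the separated molecules at ωB97M-V/def2-TZVP//B3LYP-D3(BJ)/def2-SVP in the gas phase on path 4, 8.7 kcal/mol, is higher than that on path 3, 7.3 kcal/mol. Within the other pair, the barrier in electronic energy above the separated molecules at ωB97M-V/def2-TZVP//B3LYP-D3(BJ)/def2-SVP in the gas phase on path 2, 7.9 kcal/mol, is lower than that on path 1, 9.1 kcal/mol. Setting paths 4 and 1 side by side, the barrier in electronic energy above the separated molecules at ωB97M-V/def2-TZVP//B3LYP-D3(BJ)/def2-SVP in the gas phase on path 4, 8.7 kcal/mol, and that on path 1, 9.1 kcal/mol, are about the same. The series as a whole spans a range of 1.8 kcal/mol between the lowest and the highest value of the barrier in electronic energy above the separated molecules at ωB97M-V/def2-TZVP//B3LYP-D3(BJ)/def2-SVP in the gas phase in the series. Now paths 3 and 2 side by side: the barrier in electronic energy above the separated molecules at ωB97M-V/def2-TZVP//B3LYP-D3(BJ)/def2-SVP in the gas phase of path 2 and that of path 3 lie 0.6 kcal/mol apart, which counts as about the same. Path 3 and path 2 lie too close to name a winner. What of the sharing between the two new bonds? In rising order of the synchronicity at the transition state: path 1, 0.80, and path 2, 0.80, about the same; path 3, 0.98, and path 4, 0.98, about the same. For the pair with C5 bonded to C4, N6-C9 and C5-C4 are about equally far along at the transition state of path 3, and at the transition state of path 4, N6-C9 and C5-C4 are about equally far along. Where on the path do the saddle points lie? The transition state is early in all four paths. And the products of the four paths? In rising order of the reaction energy in electronic energy between the separate, relaxed molecules of the two sides at ωB97M-V/def2-TZVP//B3LYP-D3(BJ)/def2-SVP in the gas phase: path 1, -44.7 kcal/mol, and path 2, -44.4 kcal/mol, about the same; path 3, -41.8 kcal/mol; path 4, -39.8 kcal/mol.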